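`c1ccc([C:9]#[N+:6][CH2-:2])cc1.C/[CH:5]=[CH:3]\C=O`

Two bonds form here, C9-C3 and C2-C5, and no bond breaks outright: `c1ccc([C:9]#[N+:6][CH2-:2])cc1.C/[CH:5]=[CH:3]\C=O>>C[C@H:5]1[CH2:2][N:6]=[C:9](c2ccccc2)[C@H:3]1C=O`. C3-C5 drops to a single bond, and N6-C9 drops from a triple to a double bond. The step drawn here, read from left to right, is a 1,3-dipolar cycloaddition of a nitrile ylide to an alkene.

Reading the partners off the drawing. In `c1ccc([C:9]#[N+:6][CH2-:2])cc1` the chain runs C2, N6, C9: C2 is a methylene end with the formal minus charge, N6 holds the formal plus charge, and C9 carries the phenyl ring. In `C/[CH:5]=[CH:3]\C=O` C3 and C5 are the two alkene carbons; C3 carries the carbonyl group and C5 the methyl group. So C2 has to find C5, and C9 has to find C3. The atoms to watch on the way are C2, C5, C3 and C9.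

The product as drawn has a five-membered ring and no formal charges. In `C[C@H:5]1[CH2:2][N:6]=[C:9](c2ccccc2)[C@H:3]1C=O` that ring runs C2, N6, C9, C3, C5 and back to C2. N6 is joined to C2 and to C9, the phenyl ring stays on C9, the carbonyl group stays on C3, and the methyl group stays on C5.

One shape note for later: the transition state in the calculation is s-trans, meaning the carbonyl group on C3 has its oxygen on the side of its bond to C3 away from the double bond C3-C5.

Conventions for these notes: here the level is B3LYP-D3(BJ)/def2-SVP in the gas phase, energies are told in electronic energy and a barrier is measured from the complex of the two partners, save where something else is named. Also, by bond order is meant the Wiberg bond order in the IAO basis, by charge the IAO charge.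

Where does the transition state lie? 31% of the stretch of the path in which the bonds change lies before the transition state. At that place on the path, watch C9-C3 and C2-C5: at 31% of the stretch of the path in which the bonds change, the electronic energy at B3LYP-D3(BJ)/def2-SVP in the gas phase is 4.3 kcal/mol above the complex of the two partners, with C9-C3 at 2.58 Å (bond order 0.15), C2-C5 at 2.39 Å (0.27).

How high is the barrier? The computed answer is a barrier that comes to 4.3 kcal/mol above the complex of the two partners, in electronic energy at B3LYP-D3(BJ)/def2-SVP in the gas phase. Beside it stands a barrier that comes to 6.1 kcal/mol above the complex of the two partners, in electronic energy at ωB97M-V/def2-TZVP//B3LYP-D3(BJ)/def2-SVP in the gas phase.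

How far have the bond changes come at the transition state? Judged by how far the bond changes have come at the transition state, 21% on average (under 40% early, over 60% late), the transition state is early; the per cent of the stretch says where it lies on the way, which is another measure. The path runs in one stage.

Where do C9-C3 and C2-C5 stand on the way down from the transition state? At 74% of the stretch of the path in which the bonds change, the electronic energy at B3LYP-D3(BJ)/def2-SVP in the gas phase is 23.1 kcal/mol below the complex of the two partners, with C9-C3 at 2.15 Å (bond order 0.61), C2-C5 at 1.65 Å (0.90).

From the point at 74% of that stretch the energy has 35.6 kcal/mol yet to fall to the minimum at the product end of the path. The calculation gives a -58.7 kcal/mol reaction energy between the minima at the two ends of the path, in electronic energy at B3LYP-D3(BJ)/def2-SVP in the gas phase. For steps of this kind the more reliable ωB97M-V/def2-TZVP puts the reaction energy about 8 kcal/mol lower than B3LYP-D3(BJ)/def2-SVP does, which would make it about -67 kcal/mol for this step.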